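We start at the reactant end of the path, with the whole step on the board: `O=[C:8]([N:4]=[N+:1]=[N-:6])[c:3]1ccccc1C1CCCC1>>[N:6]#[N:1].O=[C:8]=[N:4][c:3]1ccccc1C1CCCC1`.

The step drawn here, read from left to right, is a Curtius rearrangement.

Let us read the left side slowly. A benzene ring of six carbons carries two substituents on neighbouring ring atoms. C3 is bonded to the carbonyl carbon C8, which holds one oxygen by a double bond and is joined to N4 by a single bond. N4 begins a chain of three nitrogens: N4 is doubly bonded to N1, which bears a formal positive charge, and N1 is doubly bonded to N6, which bears a formal negative charge. The ring atom next to C3 carries a cyclopentyl group, a ring of five carbons, and that group is drawn the same on both sides.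

The right side holds two molecules. N1 and N6 now stand alone as dinitrogen, `N#N`. The other molecule is `O=[C:8]=[N:4][c:3]1ccccc1C1CCCC1`, in which N4 is bonded to C3 and doubly bonded to C8, and C8 keeps its oxygen.

Comparing the two sides, one bond forms, C3-N4, and two bonds break, C3-C8 and N4-N1. C8-N4 rises to a double bond, and N1-N6 rises to a triple bond. So C3 trades C8 for N4 as its partner, and N4 loses N1.

What is open? Where on the path does the transition state lie, how high does it stand, and do the bonds change together or one after the other?

We need a common footing for the numbers. What follows is electronic energy at B3LYP-D3(BJ)/def2-SVP in the gas phase wherever nothing else is named, with each barrier counted from the minimum at the reactant end of the path. Bond orders are Wiberg bond orders in the IAO basis.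

At the start of the stretch we look at the gap that has to close between C3 and N4, and at the two bonds that have to go. At 1% of the stretch of the path in which the bonds change the electronic energy at B3LYP-D3(BJ)/def2-SVP in the gas phase is 12.4 kcal/mol above the minimum at the reactant end of the path, with C3-N4 at 2.37 Å (bond order 0.02), C3-C8 at 1.52 Å (0.95), N4-N1 at 1.33 Å (1.34).

Now to the top of the climb. Where is it? The transition state comes at 21% of the stretch of the path in which the bonds change. Judged by how far the bond changes have come, the transition state is early.

How high is that saddle point? The calculation gives a barrier of 36.2 kcal/mol in electronic energy above the minimum at the reactant end of the path at B3LYP-D3(BJ)/def2-SVP in the gas phase. Right beside it we place a barrier of 27.2 kcal/mol in electronic energy above the minimum at the reactant end of the path at ωB97M-V/def2-TZVP//B3LYP-D3(BJ)/def2-SVP in the gas phase.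

Next, the three bonds: do they move as one, or does one of them run ahead? Along the path C3-N4 lags behind N4-N1, and along the path C3-C8 lags behind N4-N1.

Beyond the saddle point we turn to the new link between C3 and N4, the old one between C3 and C8, and the gap that has opened between N4 and N1. At 74% of the stretch of the path in which the bonds change the electronic energy at B3LYP-D3(BJ)/def2-SVP in the gas phase is 20.1 kcal/mol below the minimum at the reactant end of the path, with C3-N4 at 1.47 Å (bond order 0.90), C3-C8 at 1.99 Å (0.11), N4-N1 at 2.58 Å (0.01). The point at 74% of that stretch is not the path's end: its energy stands 29.6 kcal/mol above the minimum at the product end of the path. The step has a -49.7 kcal/mol reaction energy in electronic energy between the minima at the two ends of the path at B3LYP-D3(BJ)/def2-SVP in the gas phase. B3LYP-D3(BJ)/def2-SVP puts this step's reaction energy too high: on the same geometries ωB97M-V/def2-TZVP gives -58.0 kcal/mol.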